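`FC(F)[C:9]#[N+:6][S-:2].C[C:5](C)=[CH:4]OC(F)(F)F>>C[C:5]1(C)[C:9](C(F)F)=[N:6][S:2][C@@H:4]1OC(F)(F)F`

`C[C:9]#[N+:6][S-:2].C[C:5](C)=[CH:4]OC(F)(F)F>>C[C:9]1=[N:6][S:2][C@H:4](OC(F)(F)F)[C:5]1(C)C`

As drawn, from left to right, either reaction is a 1,3-dipolar cycloaddition of a nitrile sulfide to an alkene.

One group is swapped between the two drawings: the difluoromethyl member carries a difluoromethyl group on C9 of the nitrile sulfide, and the methyl member carries a methyl group on that carbon. The nitrile sulfide in each case is a three-atom chain of C9, N6 and S2, with a triple bond between C9 and N6, a formal plus charge on N6 and a formal minus charge on S2. The alkene partner is one and the same molecule for both members. Its C4 carries a hydrogen and a trifluoromethoxy group, its C5 carries two methyl groups, and a double bond joins the two carbons.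

Two bonds form in both reactions. C9-C5 joins the carbon end of the nitrile sulfide to the alkene carbon with the two methyl groups, and S2-C4 joins the sulfur end to the alkene carbon with the trifluoromethoxy group. No bond is drawn as breaking outright. C9-N6 drops to a double bond, and C5-C4 drops to a single bond. The swapped group sits directly on C9, an atom that takes on a new bond, and none of the group's own bonds form or break.

Each product is a five-membered ring of three carbons, one nitrogen and one sulfur. Going round it, C9 is double-bonded to N6, N6 is bonded to S2, S2 to C4, C4 to C5, and C5 back to C9. The swapped group stays on C9.

All barriers here are electronic energies from one level, B3LYP-D3(BJ)/def2-SVP; no lower barrier is named where the two lie within 1.0 kcal/mol; a barrier means, for both members, the height above the separated molecules; both media are asked on one set of geometries, optimised in the gas phase.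

In the gas phase the barrier is 3.8 kcal/mol for the difluoromethyl member and 9.9 kcal/mol for the methyl member; the gap is 6.1 kcal/mol, and the lower barrier is the difluoromethyl member's.

In a conductor-like polarizable continuum model of toluene the calculation gives 4.8 kcal/mol for the difluoromethyl member and 11.6 kcal/mol for the methyl member; between the two lies a gap of 6.8 kcal/mol, the difluoromethyl member being the lower.

The barriers move by +1.0 kcal/mol for the difluoromethyl member and by +1.7 kcal/mol for the methyl member between the gas phase and the conductor-like model of toluene; with its sign, as the methyl member's barrier less the difluoromethyl member's, the gap reads +6.1 kcal/mol and then +6.8 kcal/mol: a move of 0.7 kcal/mol.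

Taking the counted pairs of the class together, 522 pairs of 364 reactions, 1.5 kcal/mol is the median size of a barrier's move and 0.3 kcal/mol that of a gap's; eight of ten gaps move by 0.6 kcal/mol or less; of the 284 pairs whose gap is called in the gas phase, the order is kept in the conductor-like model of toluene by 258, turned round by none and too close to call for 26; this pair is among those counted.

As for a further pair of this class, the gap in the gas phase stands for the gap in the conductor-like model of toluene, give or take 0.6 kcal/mol in eight cases of ten; a barrier by itself moves by 1.5 kcal/mol in the median, at least twice as far as a gap (0.3 kcal/mol); what is counted is how the change of medium carries through a pair, not the error of the continuum model.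

Here the gap moves by 0.7 kcal/mol and so lies beyond the 0.6 kcal/mol that eight of ten keep; and the order stands: the lower barrier is the difluoromethyl member's in the gas phase and in the conductor-like model of toluene.

How often such an estimate holds was counted on some computed cases of the class; for further cases it may hold less often.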